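The cyclopentyl member: `N#CC[CH:1]=[CH2:8].C1CCC([C:10](=[O:3])[O:7][OH:2])C1>>N#CC[C@@H:1]1[CH2:8][O:2]1.C1CCC([C:10]([OH:3])=[O:7])C1`

The 4-chlorophenyl member: `N#CC[CH:1]=[CH2:8].Clc1ccc([C:10](=[O:3])[O:7][OH:2])cc1>>N#CC[C@H:1]1[CH2:8][O:2]1.Clc1ccc([C:10]([OH:3])=[O:7])cc1`

The pair shown is made of two reactions of a single class: each time, from left to right as drawn, an epoxidation of an alkene by a peracid (the Prilezhaev reaction).

The cyclopentyl member and the 4-chlorophenyl member start from the same alkene, `[CH2:8]=[CH:1]CC#N`, in which C1 and the terminal carbon C8 are doubly bonded and C1 carries a methylene group bearing the cyano group. On the left-hand side of each reaction, this alkene stands beside a peracid. There, C10 is doubly bonded to O3 and singly bonded to O7, O7 is bonded to O2, and O2 carries H2. The right-hand side of each reaction holds an epoxide and a carboxylic acid. The epoxide is a three-membered ring, closed by O2 across the former alkene carbons.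

In both reactions, three bonds form: C8-O2, C1-O2 and H2-O3. Two bonds break: O2-H2 and O2-O7. C8-C1 drops to a single bond, C10-O3 drops to a single bond, and O7-C10 rises to a double bond. O3 now carries the former H2 in the acid, and O2 has passed from the peracid to the epoxide.

The one changed group is the substituent on C10: a cyclopentyl ring in the cyclopentyl member, and a benzene ring with chlorine para to C10 in the 4-chlorophenyl member. C10 is among the atoms whose bonds change, so on each side the group sits on such an atom. It belongs to the peracid on the left-hand side and to the acid on the right-hand side.

One definition serves both members: right-hand side less left-hand side, taken between the separate, relaxed molecules of the two sides; the reaction energies compared are electronic ones, for the gas phase; at neither level is a structure relaxed again: reactants and products stand as optimised at B3LYP-D3(BJ)/def2-SVP; two reaction energies within 1.0 kcal/mol of each other are too close to call; otherwise the more negative one is named as the lower.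

At B3LYP-D3(BJ)/def2-SVP the cyclopentyl member shows a reaction energy of -47.1 kcal/mol, the 4-chlorophenyl member one of -48.4 kcal/mol; the difference comes to 1.3 kcal/mol, and the lower value belongs to the 4-chlorophenyl member.

For the reaction energy at B3LYP-D3(BJ)/def2-TZVP the calculation returns -44.4 kcal/mol for the cyclopentyl member and -45.9 kcal/mol for the 4-chlorophenyl member; the two differ by 1.5 kcal/mol, with the 4-chlorophenyl member the lower.

The difference, the 4-chlorophenyl member's reaction energy less the cyclopentyl member's, is what a formal exchange would cost or give: the 4-chlorophenyl member's reaction forwards together with the cyclopentyl member's backwards.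

Putting B3LYP-D3(BJ)/def2-TZVP in place of B3LYP-D3(BJ)/def2-SVP shifts the cyclopentyl member's reaction energy by +2.7 kcal/mol and the 4-chlorophenyl member's by +2.5 kcal/mol; with its sign, the difference is -1.3 kcal/mol before and -1.5 kcal/mol after the change, 0.2 kcal/mol apart.

For 756 counted pairs from 492 reactions of the class, 0.2 kcal/mol is the median size of a difference's change, 2.8 kcal/mol that of a reaction energy's shift; in eight pairs out of ten the change is 0.5 kcal/mol or less; ranking is possible at B3LYP-D3(BJ)/def2-SVP for 418 pairs: at B3LYP-D3(BJ)/def2-TZVP the ranking comes out the same in 401, opposite in none, too close to call in 17; the pairs counted for the class include this pair.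

Looking ahead to the next pair of this class, estimate the difference at B3LYP-D3(BJ)/def2-TZVP by the one at B3LYP-D3(BJ)/def2-SVP; eight times out of ten the two lie within 0.5 kcal/mol; in 401 of the 418 ranked pairs the lower member stays the same; single reaction energies are shifted at least twice as much, 2.8 kcal/mol against 0.2 kcal/mol in the median; the 0.5 kcal/mol reflects how the differences scatter, not how accurate either level is.

The rule, applied to this pair, misses by 0.2 kcal/mol, within the 0.5 kcal/mol allowed; the ranking is the same both times: the 4-chlorophenyl member lies lower at B3LYP-D3(BJ)/def2-SVP and at B3LYP-D3(BJ)/def2-TZVP.

How often such an estimate holds was counted on some computed cases of the class; for further cases it may hold less often.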